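Look at the reaction as drawn: `c1([c:4]c(C(=O)N)cc(c1)C1NCCN=1)N(C[CH:5]=[CH2:9])C(=O)c1ccc(C(=O)Nc2cc(C3=NCCN3)cc(C(N)=O)c2)cc1>>O=C(c1ccc(C(Nc2cc(C3NCCN=3)cc(c2)C(N)=O)=O)cc1)N1c2[c:4](c(C(N)=O)cc(C3=NCCN3)c2)[CH2:9][CH:5]C1`. What sits around the reacting atoms? C4 is the radical carbon of an aromatic ring, and you can see its two ring neighbours: one carbon bears the amide nitrogen, the other a carboxamide group. That nitrogen carries the allyl group, whose alkene is made up of C5 and the terminal carbon C9. The drawing shows a six-membered ring closure by an aryl radical onto an allyl group. Which bonds change? C9-C4 forms, and C9-C5 drops to a single bond. In the product as drawn, the radical sits on C5.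

What would you expect from the structures alone? The forecaster reasoned that an aryl radical is very reactive. It reasoned that the new bond to an aromatic carbon should release a great deal of energy, so the transition state should come early, with a long forming bond. The forecaster argued that the tether must twist the alkene to bring C9 up to the radical orbital, and that this should add a penalty to the barrier.

What does the calculation show? The alkene has C9-C5 at 1.32 Å at the reactant end of the path. Now look at the two bonds that change: you find a C9-C4 length of 2.37 Å in the transition state, beside a C9-C5 distance of 1.34 Å in the transition structure. On the forming bond, the forecast of 2.30 Å for C9-C4 is 0.07 Å shorter than the calculated value. Where do these bonds finish? The optimised structure shows C9-C4 at 1.51 Å in the path's last minimum and C9-C5 measuring 1.49 Å at the end of the path.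

Now for the height of the step: the zero is the path's first minimum, in gas-phase electronic energy. A neural network potential named OrbMol v2 yielded both energies and geometries. How high is it? You are looking at a barrier of 1.9 kcal/mol. The blind forecast of 7.5 kcal/mol for the barrier lies 5.6 kcal/mol over the calculated value. And where does the step finish? The calculation puts it at a -41.0 kcal/mol reaction energy, between the path's two minima. The path was followed from one initial conformer. The potential was trained to match ωB97M-V in def2-TZVPD.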